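Which bonds are made and broken in `[CH:1]#[N+:9][CH2-:3].CCOC[C:7]#[CH:4]>>CCOC[C:7]1=[CH:4][CH:1]=[N:9][CH2:3]1`, and how high is the barrier of this step?

The step drawn here, read from left to right, is a 1,3-dipolar cycloaddition of a nitrile ylide to an alkyne. Two bonds form, C1-C4 and C3-C7, and the drawing breaks none. In the ylide, C1 carries one hydrogen and a triple bond to N9, N9 carries the formal positive charge, and C3 is a methylene end with the formal negative charge. In the alkyne, C4 carries one hydrogen, and C7 carries the ethoxymethyl group. C4-C7 drops to a double bond, and the carbon-nitrogen triple bond of the ylide is drawn double in the product. That product is a five-membered ring of C7, C4, C1, N9 and C3 with no formal charges, in which C3 is a ring methylene bonded to C7.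

The two barriers told here count from the separated molecules; in this class two molecules meet at the saddle point; all at B3LYP-D3(BJ)/def2-SVP in the gas phase, the geometries and harmonic frequencies too. No vibration is ever at rest; what all of them keep at absolute zero is the zero-point energy, and its change enters the barrier. +1.2 kcal/mol: that is the correction of this step, whose barrier is 6.4 kcal/mol in electronic energy and 7.6 kcal/mol with zero-point energy. +0.9 kcal/mol is the median correction over 167 of the class's steps, and +0.5 kcal/mol to +1.2 kcal/mol holds four in five of them; the step told here lies at the upper end of that range. A margin of 0.4 kcal/mol around the electronic barrier plus 0.9 kcal/mol took in at least four in five of these steps: keep it for a further step. Here: 7.3 kcal/mol by the sum, 7.6 kcal/mol by the calculation: 0.3 kcal/mol apart, inside the margin.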